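`C/[CH:1]=[CH:7]/CO.Fc1c(F)c(F)c([C:8](=[O:2])[O:6][OH:5])c(F)c1F`

Look at C1 and C7, the two alkene carbons in `C/[CH:1]=[CH:7]/CO.Fc1c(F)c(F)c([C:8](=[O:2])[O:6][OH:5])c(F)c1F>>C[C@H:1]1[C@H:7](CO)[O:5]1.Fc1c(F)c(F)c([C:8]([OH:2])=[O:6])c(F)c1F`: C1 carries a methyl group and C7 a hydroxymethyl group, and each also carries one hydrogen. The step drawn here, read from left to right, is an epoxidation of an alkene by a peracid (the Prilezhaev reaction). On the left you have two molecules. One is crotyl alcohol, drawn with its double bond trans. The other is pentafluoroperbenzoic acid: a benzene ring with five fluorines and a peroxy acid group on its sixth carbon. What is in that group? C8 is the carbon attached to the ring, with O2 doubly bonded to it and O6 singly bonded; O6 is joined to O5, and O5 bears H5. On the right you again have two molecules. One is an alcohol with a three-membered ring. Its ring atoms are C1, C7 and O5, and it is drawn with methyl and hydroxymethyl trans across the ring. The other is pentafluorobenzoic acid, where C8 bears O6 as its carbonyl oxygen and O2 as its hydroxyl oxygen, with the former H5 on O2. Which bonds are new? C1-O5, C7-O5 and H5-O2 form. Which are gone? O5-O6 and O5-H5 break. O5 passes from O6 to the alkene carbons, and H5 passes from O5 to O2. C1-C7 drops to a single bond. O6-C8 rises to a double bond, and C8-O2 drops to a single bond.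

The geometries come from B3LYP-D3(BJ)/def2-SVP and stay the same at both levels; each reaction energy is taken between the separate, relaxed molecules of the two sides; the energies are electronic, in the gas phase. At M06-2X/def2-TZVP this step's reaction energy is -58.9 kcal/mol; at ωB97M-V/def2-TZVP it is -55.6 kcal/mol; the shift is +3.3 kcal/mol. Over 503 counted steps of this class, shifts run from +2.5 kcal/mol to +3.8 kcal/mol in eight cases of ten, with a median of +3.1 kcal/mol; this step, one of those counted, lies inside that span. On a further step of the class, the estimate of the reaction energy at ωB97M-V/def2-TZVP is the value at M06-2X/def2-TZVP plus 3.1 kcal/mol; the margin is 0.7 kcal/mol, as far as that span reaches from the median; that margin is on the change of level alone. This step by the rule: -58.9 kcal/mol plus 3.1 kcal/mol comes to -55.8 kcal/mol, against -55.6 kcal/mol at ωB97M-V/def2-TZVP, 0.2 kcal/mol away, inside the margin.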